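Which bonds have to be made and broken in `C=[C:6]=[O:5].C[C:1](C)=[CH:8]N>>C=[C:6]1[O:5][CH:8](N)[C:1]1(C)C`, and what allowance does its barrier need on a next step of the same kind?

A carbon-carbon bond forms, a carbon-oxygen bond forms, a carbon-carbon double bond becomes a single bond and a carbon-oxygen double bond becomes a single bond: this step and the other members of its class, steps that start from two molecules, taken from a public data set and computed anew, share this pattern of bonds. In the steps of one class the same bonds change and the same ones share an atom; the members have at most 10 non-hydrogen atoms.

Take the bonds by their labels. C1-C6 and C8-O5 are the new bonds, while C1-C8 and C6-O5 each drop to a single bond. Now look at what carries them. One molecule is ketene, `C=[C:6]=[O:5]`. Its central carbon is C6, joined by one double bond to O5 and by another to an unlabelled methylene carbon. The other molecule is an enamine, `C[C:1](C)=[CH:8]N`. C1 bears two methyl groups and is doubly bonded to C8, and C8 bears one hydrogen and an amino group. The new C1-C6 bond joins the carbon with the two methyl groups to the central carbon of ketene. The new C8-O5 bond joins the carbon with the amino group to the oxygen. At the saddle point the reacting atoms C1, C6, O5 and C8 form a ring of four atoms. The product holds a four-membered ring of three carbons and one oxygen, closed by the two new bonds. In it C1 bears the two methyl groups, C6 bears an exocyclic methylene group, and C8 bears the amino group and its hydrogen.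

Geometries from B3LYP-D3(BJ)/def2-SVP; on them electronic energies in the gas phase, barriers from the separated molecules. The barrier of this step: 19.8 kcal/mol at M06-2X/def2-TZVP; 18.6 kcal/mol at ωB97M-V/def2-TZVP; the move, -1.2 kcal/mol. Its class, 193 steps computed alike, has a median of -1.5 kcal/mol for that change, with eight of ten from -2.3 kcal/mol to -0.9 kcal/mol: this step lies inside that span. What carries over to a next step computed alike is the barrier at M06-2X/def2-TZVP plus the class's median, with an allowance of 0.8 kcal/mol, as an estimate of the barrier at ωB97M-V/def2-TZVP: it held in eight of ten or more of these steps. Taken as it is, this step's barrier at M06-2X/def2-TZVP misses the one at ωB97M-V/def2-TZVP by 1.2 kcal/mol; once the median is added the distance is 0.3 kcal/mol (the sum: 18.3 kcal/mol): within the allowance. This step belongs to the 193 steps counted.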